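Which hydrogen does the oxygen take from `C[CH:7](C)[C:10]1([N+:8](C)(C)[O-:3])CC[CH2:6]1`, the methine hydrogen of the isopropyl group or a methylene hydrogen of the ring?

Let us start with what the drawing tells us. The molecule holds a four-membered carbon ring. One ring carbon, C10, carries an isopropyl group and a nitrogen, N8. That nitrogen bears two methyl groups and O3, with a formal plus charge on N8 and a formal minus charge on O3. Two kinds of hydrogen sit one carbon away from C10. H7 is the single hydrogen on C7, the branching carbon of the isopropyl group, which also bears two methyl groups. H6 is one of the two hydrogens on C6, a ring methylene carbon bonded to C10.

So the fork lies in the choice of hydrogen. Taking H7 is the methine hydrogen path: `C[CH:7](C)[C:10]1([N+:8](C)(C)[O-:3])CCC1>>C[C:7](C)=[C:10]1CCC1.C[N:8](C)[OH:3]`. Here H7-O3 forms, H7-C7 breaks and C10-N8 breaks in the same step, and C7-C10 rises to a double bond. That leaves `CC(C)=C1CCC1`, with the double bond outside the ring, beside `CN(C)O`. Taking H6 is the methylene hydrogen path: `CC(C)[C:10]1([N+:8](C)(C)[O-:3])CC[CH2:6]1>>CC(C)[C:10]1=[CH:6]CC1.C[N:8](C)[OH:3]`. Here H6-O3 forms, H6-C6 breaks and C10-N8 breaks in the same step, and C6-C10 rises to a double bond. That gives `CC(C)C1=CCC1`, with the double bond inside the ring, beside the same `CN(C)O`.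

What would one guess from these structures alone? The forecaster reasoned that the tertiary carbon-hydrogen bond at C7 would be given up more easily. The forecaster argued that the new double bond of the methine path would be better stabilised by its flanking methyl groups. The forecaster reasoned that a double bond inside the four-membered ring would tighten the ring angles, and that part of that penalty would be felt on the way up. The forecaster thought that the two methyl groups on C7 would work against the methine path by flanking the dimethylamino group on C10. The forecaster judged that the substitution and ring arguments would outweigh this, and it expected that the methine hydrogen path would have the lower barrier.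

Now the barriers. Here the level is ωB97M-V/def2-TZVP//B3LYP-D3(BJ)/def2-SVP in the gas phase, energies are told in electronic energy and a barrier is measured from the reactant at its lowest located minimum, save where something else is named. The blind forecast that the methine hydrogen path would have the lower barrier does not hold: the barrier in electronic energy above the reactant at its lowest located minimum at ωB97M-V/def2-TZVP//B3LYP-D3(BJ)/def2-SVP in the gas phase on the methylene hydrogen path, 27.9 kcal/mol, and that on the methine hydrogen path, 27.0 kcal/mol, are about the same. Side by side, the barrier in electronic energy above the reactant at its lowest located minimum at ωB97M-V/def2-TZVP//B3LYP-D3(BJ)/def2-SVP in the gas phase of the methine hydrogen path and that of the methylene hydrogen path lie 0.9 kcal/mol apart, which counts as about the same. The methine hydrogen path and the methylene hydrogen path lie too close to name a winner.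

What do the two transition states look like, then? Bond orders are Wiberg bond orders in the IAO basis and charges are IAO charges, at B3LYP-D3(BJ)/def2-SVP. The transition state is central in both paths. Take the methine hydrogen path, where H7-O3 has made 42% of its change in bond order at the transition state of the methine hydrogen path, and H7-C7 has made 44% of its change in bond order. At the transition state of the methine hydrogen path, H7-C7 and H7-O3 are about equally far along.

Turn now to the methylene hydrogen path, where H6-O3 has made 43% of its change in bond order at the transition state of the methylene hydrogen path, and H6-C6 has made 45% of its change in bond order. H6-C6 and H6-O3 are about equally far along at the transition state of the methylene hydrogen path. For the carbon-nitrogen bond, at the transition state of the methylene hydrogen path, C10-N8 is further along than H6-C6.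

The two paths are about the same in the share of its change in bond order that C10-N8 has made, the charge on C10, the charge on N8 and the charge on O3, all at the transition state.

Now look at the atoms around the moving hydrogen. The hydrogen itself carries a charge of 0.23 e on H7 at the transition state of the methine hydrogen path, and the carbon it comes from carries a charge of -0.13 e on C7. Beside these stand a charge of 0.23 e on H6 at the transition state of the methylene hydrogen path and a charge of -0.29 e on C6.

The two sides of the reaction come next, where the reaction energy in electronic energy between the separate, relaxed molecules of the two sides at ωB97M-V/def2-TZVP//B3LYP-D3(BJ)/def2-SVP in the gas phase on the methine hydrogen path, 1.3 kcal/mol, is lower than that on the methylene hydrogen path, 5.8 kcal/mol. Finally, for you to weigh, the barrier in electronic energy above the reactant at its lowest located minimum at B3LYP-D3(BJ)/def2-SVP in the gas phase on the methylene hydrogen path, 17.9 kcal/mol, is higher than that on the methine hydrogen path, 16.6 kcal/mol.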